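What does it do to the barrier of this cycloaddition when one methyl group on the alkene is swapped for a hydroxymethyl group?

Let us begin with the drawings. The diazo partner `C[C:4](C)=[N+:2]=[N-:1]` carries two methyl groups on C4, and N1 is its terminal nitrogen. The alkene is either `[CH2:7]=[C:9](C)C` or `[CH2:7]=[C:9](C)CO`. In both, C7 is a methylene end, and C9 carries one methyl group and the group that varies. Two bonds form, C4-C7 and N1-C9, and C7-C9 and C4-N2 each drop to a single bond. The change therefore sits on C9, an atom that gains a bond, with one carbon between the hydroxyl oxygen and C9.

What could one say from these structures alone? The forecaster reasoned that the diazo compound would attack as a nucleophilic dipole, with its filled orbital meeting the empty orbital of the alkene. A methyl group should donate weakly and slightly slow that attack. The hydroxymethyl group should withdraw mildly through its oxygen and lower the empty orbital a little. A weak contact between the hydroxyl hydrogen and N1 might also help at the transition state. The forecaster concluded that the hydroxymethyl member would have the lower barrier and that the carbon next to the oxygen would limit the gap.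

Unless something else is named, an energy here is an electronic energy at ωB97M-V/def2-TZVP on geometries from B3LYP-D3(BJ)/def2-SVP in the gas phase, and a barrier is counted from the separated molecules. The blind forecast that the hydroxymethyl member would have the lower barrier holds: the barrier in electronic energy above the separated molecules at ωB97M-V/def2-TZVP//B3LYP-D3(BJ)/def2-SVP in the gas phase for the methyl member, 13.6 kcal/mol, is higher than that for the hydroxymethyl member, 11.4 kcal/mol. On the size of the gap, the blind forecast of 1.5 kcal/mol for the gap by which the hydroxymethyl member would lie below the other, both barriers taken in electronic energy above the separated molecules at ωB97M-V/def2-TZVP//B3LYP-D3(BJ)/def2-SVP in the gas phase, came out 0.7 kcal/mol too small, which counts as a hit. Going from one member to the other, the barrier in electronic energy above the separated molecules at ωB97M-V/def2-TZVP//B3LYP-D3(BJ)/def2-SVP in the gas phase of the hydroxymethyl member lies 2.2 kcal/mol below that of the methyl member.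

Now look inside each transition state. The bond orders are of Wiberg's kind, in the IAO basis, at B3LYP-D3(BJ)/def2-SVP. The group stands on C9. The bond to ask about next is N1-C9, and then C4-C7 at the other end of the alkene. In the calculation, the two members are about the same in the mean share of their change in bond order that the two forming bonds have made, the share of its change in bond order that C4-C7 has made, the share of its change in bond order that N1-C9 has made and the synchronicity, all at the transition state. As for the place of the saddle point on the path, the transition state is early in both members.

The step ends at the rings `CC1(C)CC(C)(C)N=N1` and `CC1(C)C[C@](C)(CO)N=N1`. For these end points, the reaction energy in electronic energy between the separate, relaxed molecules of the two sides at ωB97M-V/def2-TZVP//B3LYP-D3(BJ)/def2-SVP in the gas phase for the methyl member, -43.8 kcal/mol, is higher than that for the hydroxymethyl member, -45.9 kcal/mol.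

One further comparison of the two barriers remains. The barrier in electronic energy above the separated molecules at B3LYP-D3(BJ)/def2-SVP in the gas phase for the hydroxymethyl member, 7.2 kcal/mol, is lower than that for the methyl member, 10.5 kcal/mol.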